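Notes to self, straight off the drawing `[CH:2]#[N+:4][NH-:6].CN(C)[C:8]#[N:3]>>CN(C)[c:8]1[nH:6][n:4][cH:2][n:3]1`: C8 carries a dimethylamino group, and C2 and N6 carry one hydrogen each. As drawn, from left to right, this step is a 1,3-dipolar cycloaddition of a nitrile imine to a nitrile. The first molecule, `[CH:2]#[N+:4][NH-:6]`, is a chain of three atoms: C2 is triple-bonded to N4, N4 is singly bonded to N6, with the formal plus on N4 and the formal minus on N6. The second, `CN(C)[C:8]#[N:3]`, is the nitrile, with its triple bond between C8 and N3. The product, `CN(C)[c:8]1[n:3][cH:2][n:4][nH:6]1`, is a triazole, a five-membered ring of three nitrogens and two carbons, with no formal charges. C2-N3 is a new bond, joining the carbon end of the chain to the nitrile nitrogen. N6-C8 is the other new bond, joining the nitrogen end of the chain to the nitrile carbon. No bond is gone outright; C2-N4 and N3-C8, triple on the left side, are drawn as double bonds in the ring. By reaction energy is meant the difference between the separate, relaxed molecules of the two sides; electronic energies in the gas phase are used throughout; both levels are run on one set of geometries, from B3LYP-D3(BJ)/def2-SVP. This step's reaction energy is -85.6 kcal/mol at M06-2X/def2-TZVP and -88.2 kcal/mol at ωB97M-V/def2-TZVP; the shift is -2.6 kcal/mol. Within the class, over 63 counted steps, the shift has its median at -2.6 kcal/mol; -3.4 kcal/mol to -1.9 kcal/mol holds eight of ten; this step is among those counted and lies inside that span. For a further step of this class, its reaction energy at M06-2X/def2-TZVP less 2.6 kcal/mol stands for the one at ωB97M-V/def2-TZVP, allowing 0.8 kcal/mol (how far that span reaches from its median); the margin is on the shift between the two levels alone, not on how accurate either level is. On this step -85.6 kcal/mol less 2.6 kcal/mol gives -88.2 kcal/mol, which is the value computed at ωB97M-V/def2-TZVP to the tenth.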